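What could the forecaster see, and what not? It saw the drawn structures, the list of bonds that change and the question asked. It saw no length, no bond order and no energy from the calculation. The reactants are `C[CH:6]1C[C:7]1(C)[CH3:3]` and `N[CH:1]=[O:8]`, and the product is the single molecule `C[CH:6](C[C:7](C)=[CH2:3])[CH:1](N)[OH:8]`. Anyone can read the bookkeeping off these drawings. C6-C1 forms and H3-O8 forms. C7-C6, a bond of the three-membered ring, breaks, and C3-H3 breaks. C7-C3 rises to a double bond, and C1-O8 drops to a single bond. At the saddle point the reacting atoms form a ring of six atoms.

What has to be known for a barrier? The forecaster reasoned that the carbonyl carbon would be a poor electrophile, because the nitrogen lone pair should donate into it. It reasoned that a ring sigma bond would be a weaker nucleophile than a pi bond. It expected no help from any acid. The forecaster argued that cleaving a sigma bond at the substituted C6 should add to the cost of an ordinary reaction of this type, so that the barrier would be high.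

What has to be known for the geometry? The forecaster thought that the poor electrophile should force a tight arrangement, so that C6-C1 would be short at the saddle point. It reasoned that O8 would become basic only once C1 is under attack, so that H3 should be caught between C3 and O8. The forecaster expected little energy difference between the two sides, and it expected both forming bonds to be partly developed. The forecaster concluded that the transition state would be central.

Bond orders (Wiberg, IAO basis) and IAO charges are ours, at B3LYP-D3(BJ)/def2-SVP on the geometries of the RGD1 data set. The saddle point and the energies are that set's own: electronic energies at B3LYP-D3/TZVP in the gas phase, each side as the set optimised it, each molecule on its own. The set assigned the saddle point to this reaction with a trained classifier, and it reports no path followed from it at a DFT level.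

The sceptic's opening question concerns the new carbon-carbon bond. The optimised saddle point has a C6-C1 distance of 2.22 Å at the transition state. On that contact, the forecast of 1.85 Å for C6-C1 came out 0.37 Å too short. How much bonding goes with that separation? The analysis assigns a bond order of 0.43 for C6-C1.

Next, where does the hydrogen sit? Between its two partners the structure shows an H3-O8 distance of 1.28 Å and a C3-H3 distance of 1.31 Å. The forecast of 1.30 Å for H3-O8 came out 0.02 Å too long, which counts as a hit.

The ring bond remains to be asked about. In the same picture there is a C7-C6 distance of 2.17 Å, and the bond order of C3-H3 at the transition state, 0.47, is larger than that of C7-C6, 0.32.

How far has each bond come? For the two forming bonds, C6-C1 stands at 46% of its change in bond order at the transition state, and H3-O8 stands at 45% of its change in bond order. For the two breaking bonds, C7-C6 stands at 66% of its change in bond order, and C3-H3 stands at 52% of its change in bond order. On average the four forming and breaking bonds stand at 52% of their change in bond order. The spread among the changing bonds is expressed by a synchronicity of 0.91 at the transition state. As for the look of the saddle point, the blind forecast that the transition state would be central holds: this is a central transition state.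

What do the two sides differ by in energy? The data set has a -4.0 kcal/mol reaction energy. The way back then carries a reverse barrier above the product that comes to 67.9 kcal/mol. How high is the forward climb? The computed result is a barrier above the separate reactants that comes to 63.9 kcal/mol. Here the blind forecast of 60.0 kcal/mol for the barrier came out 3.9 kcal/mol too low.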